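In the reaction as drawn, `O=[S:1]1(=O)[CH2:6][CH:7]=[CH:4][CH:10]=[C:8](c2ccccn2)[CH2:3]1>>O=[S:1]=O.c1ccc([C:8](/[CH:10]=[CH:4]\[CH:7]=[CH2:6])=[CH2:3])nc1`, the sulfonyl sulfur S1 carries two oxo groups and is bonded to two methylene carbons, C3 and C6, each of which has an alkene carbon as its neighbour: C3 is joined to C8, which bears a pyridine ring through the ring carbon next to the nitrogen, and C6 is joined to C7, which bears a hydrogen. As drawn, from left to right, this step is a cheletropic loss of sulfur dioxide from a 2,7-dihydrothiepine 1,1-dioxide to a hexa-1,3,5-triene whose middle double bond is cis along the chain.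

The reactant `O=[S:1]1(=O)[CH2:6][CH:7]=[CH:4][CH:10]=[C:8](c2ccccn2)[CH2:3]1` is built on a single ring of seven atoms, one sulfur and six carbons. Within that ring, double bonds join C7 to C4 and C10 to C8, and a single bond joins C4 to C10. The product side holds two separate molecules. One is sulfur dioxide, `O=[S:1]=O`, in which S1 is bonded to its two oxygens and to no carbon. The other, `[CH2:6]=[CH:7]/[CH:4]=[CH:10]\[C:8](=[CH2:3])c1ccccn1`, is an open chain of six carbons in the sequence C6, C7, C4, C10, C8, C3, with methylene ends at C6 and C3 and the pyridine ring on C8, which carries no hydrogen.

C6-S1 breaks and C3-S1 breaks, and these two bonds are the ones that are gone. C6-C7 rises to a double bond, C4-C10 rises to a double bond, and C8-C3 rises to a double bond. C7-C4 drops to a single bond, and C10-C8 drops to a single bond. Across C4-C10 of the chain, C7 and C8 stand cis.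

One set of geometries, optimised at B3LYP-D3(BJ)/def2-SVP, serves both levels; electronic energies in the gas phase are used throughout; a reaction energy is the difference between the separate, relaxed molecules of the two sides. From B3LYP-D3(BJ)/def2-SVP to ωB97M-V/def2-TZVP this step's reaction energy goes from 19.1 kcal/mol to 24.9 kcal/mol: the reaction energy shifts by +5.8 kcal/mol. Over 137 counted steps of this class, the same change of level shifts the reaction energy by +7.2 kcal/mol in the median, by +5.3 kcal/mol to +8.6 kcal/mol in eight of ten; this step is among those counted and lies inside that span. As to a further step of the class, the reaction energy at ωB97M-V/def2-TZVP is estimated as the one at B3LYP-D3(BJ)/def2-SVP plus 7.2 kcal/mol, give or take 1.9 kcal/mol, as far as that span reaches from the median; such a margin covers the move from one level to the other and says nothing of the error left at the second. Applied to this step, the rule turns 19.1 kcal/mol into 26.3 kcal/mol (plus 7.2 kcal/mol), where ωB97M-V/def2-TZVP gives 24.9 kcal/mol; the two values lie 1.4 kcal/mol apart, inside the margin.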